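`C[C:2]1(C)[O:8][CH:4]=[C:9]1C(=O)C(F)(F)F>>C[C:2](C)=[C:9](C(=O)C(F)(F)F)[CH:4]=[O:8]`
`C[C:2]1(C)[O:8][CH:4]=[C:9]1c1ccc(Cl)cc1>>C[C:2](C)=[C:9](c1ccc(Cl)cc1)[CH:4]=[O:8]`
As drawn, from left to right, either reaction is a four-electron ring opening of a 2H-oxete.

What stays the same in the trifluoroacetyl member and the 4-chlorophenyl member: the reactant is a four-membered ring of three carbons and one oxygen, with one carbon-carbon double bond inside the ring and two methyl groups on its saturated carbon. Going round the ring: C2 carries the two methyls and is bonded to O8; O8 is bonded to C4, a ring carbon bearing one hydrogen; C4 is double-bonded to C9; and C9 is bonded back to C2. The one bond drawn as breaking is O8-C2, and the ring opens there. No bond forms between atoms that were apart. O8-C4 rises to a double bond, C9-C2 rises to a double bond, and C4-C9 drops to a single bond. The changed group stands on C9: a trifluoroacetyl group in the trifluoroacetyl member, a 4-chlorophenyl group in the 4-chlorophenyl member. As drawn, C9 neither forms nor breaks a bond, but both its ring bonds change order, and it is next to C2, one end of the bond that breaks. Each product is open-chain: C2 with its two methyls is double-bonded to C9, and C9 carries the aldehyde group made of C4 and O8, and the changed group.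

A gap is called only where it is larger than 1.0 kcal/mol; every barrier below is computed at B3LYP-D3(BJ)/def2-SVP in the gas phase; either member's barrier starts from the reactant at its lowest located minimum; both kinds of energy rest on the geometries computed at B3LYP-D3(BJ)/def2-SVP, and the harmonic frequencies are computed there too; 298.15 K and 1 atm, ideal gas, are the conditions of the free energies. In electronic energy the calculation gives 18.9 kcal/mol for the trifluoroacetyl member and 24.5 kcal/mol for the 4-chlorophenyl member; between the two lies a gap of 5.6 kcal/mol, the trifluoroacetyl member being the lower. For the trifluoroacetyl member the barrier in free energy is 17.2 kcal/mol, for the 4-chlorophenyl member it is 22.6 kcal/mol, a gap of 5.4 kcal/mol with the trifluoroacetyl member as the lower. Between electronic energy and free energy the two barriers move by -1.7 kcal/mol (the trifluoroacetyl member) and -1.9 kcal/mol (the 4-chlorophenyl member): the gap (the 4-chlorophenyl member's barrier less the trifluoroacetyl member's) goes from +5.6 kcal/mol to +5.4 kcal/mol and so moves by 0.2 kcal/mol. Among 368 counted pairs that 264 reactions of the class form, a single barrier moves by a median of 1.9 kcal/mol, the gap of a pair by a median of 0.4 kcal/mol, signs left aside; eight of ten gaps keep within 1.0 kcal/mol; the order that is called in electronic energy, in 296 pairs, stands in free energy in 282, is turned round in none and is too close to call in 14; the count holds this pair too. Where a further pair of the class comes in, the gap in free energy is usually found within 1.0 kcal/mol of the gap in electronic energy; against a gap's 0.4 kcal/mol, a barrier's own median move is 1.9 kcal/mol: twice as much or more; none of these numbers says how accurate the harmonic treatment is. This pair's gap moves by 0.2 kcal/mol, within the 1.0 kcal/mol that eight of ten keep; the order of the two holds, with the trifluoroacetyl member the lower in electronic energy as in free energy.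

How often such an estimate holds was counted on some computed cases of the class; for further cases it may hold less often.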